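Which bonds have to be made and broken in `COC(=O)c1ccc([C@@H:5]2[CH2:6][CH:9]=[N:4]2)cc1>>COC(=O)c1ccc(/[CH:5]=[N:4]\[CH:9]=[CH2:6])cc1`? C6-C5 breaks. C6-C9 rises to a double bond, N4-C5 rises to a double bond, and C9-N4 drops to a single bond. Every pair of atoms bonded in the product is already bonded in the reactant. The drawn reactant holds a four-membered ring of C5, C6, C9 and N4, and the drawn product is an open chain running from C5 through N4 and C9 to C6. The aryl ring with its ester group stands on C5 on both sides, and C5 is the one stereocentre drawn in the reactant.

The step drawn here, read from left to right, is a four-electron ring opening of a 1-azetine.

Where was the saddle point of this step located? It was optimised at B3LYP-D3(BJ)/def2-SVP, as were the minima on both sides. Every other level named below is a single point on those geometries. What stays open can be put as three questions. How high is the barrier at the level of the geometry? How far does that number differ from one level to the next, and in which direction? And what is the reaction energy at each level? Barriers are counted from the reactant at its lowest located minimum; unless something else is named they are given in electronic energy, in the gas phase, at B3LYP-D3(BJ)/def2-SVP.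

Begin with the shifts, one level at a time. In electronic energy in the gas phase, the change from B3LYP-D3(BJ)/def2-SVP to B3LYP-D3(BJ)/def2-TZVP//B3LYP-D3(BJ)/def2-SVP lowers the barrier, counted from the reactant at its lowest located minimum, by 1.5 kcal/mol. A different functional comes next, and in electronic energy in the gas phase, the change from B3LYP-D3(BJ)/def2-SVP to M06-2X/def2-TZVP//B3LYP-D3(BJ)/def2-SVP raises the barrier, counted from the reactant at its lowest located minimum, by 4.0 kcal/mol. A third functional then enters, taken with the basis set of the geometry's own level, and in electronic energy in the gas phase, the change from B3LYP-D3(BJ)/def2-SVP to PBE0-D3(BJ)/def2-SVP//B3LYP-D3(BJ)/def2-SVP raises the barrier, counted from the reactant at its lowest located minimum, by 3.7 kcal/mol. That third functional remains, now with the basis set of the two shifts before it, and in electronic energy in the gas phase, the change from B3LYP-D3(BJ)/def2-SVP to PBE0-D3(BJ)/def2-TZVP//B3LYP-D3(BJ)/def2-SVP raises the barrier, counted from the reactant at its lowest located minimum, by 2.4 kcal/mol.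

What are the barriers themselves, in the same order of levels? The calculation assigns this step a barrier of 34.1 kcal/mol in electronic energy above the reactant at its lowest located minimum at B3LYP-D3(BJ)/def2-SVP in the gas phase. Next to it stands a barrier of 32.6 kcal/mol in electronic energy above the reactant at its lowest located minimum at B3LYP-D3(BJ)/def2-TZVP//B3LYP-D3(BJ)/def2-SVP in the gas phase. The different functional brings a barrier of 38.1 kcal/mol in electronic energy above the reactant at its lowest located minimum at M06-2X/def2-TZVP//B3LYP-D3(BJ)/def2-SVP in the gas phase. The third functional brings a barrier of 37.8 kcal/mol in electronic energy above the reactant at its lowest located minimum at PBE0-D3(BJ)/def2-SVP//B3LYP-D3(BJ)/def2-SVP in the gas phase. The last entry in this row is a barrier of 36.5 kcal/mol in electronic energy above the reactant at its lowest located minimum at PBE0-D3(BJ)/def2-TZVP//B3LYP-D3(BJ)/def2-SVP in the gas phase.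

Now the two ends of the step, the ring and the open chain. For this pair the calculation yields a -8.5 kcal/mol reaction energy in electronic energy between the separate, relaxed molecules of the two sides at B3LYP-D3(BJ)/def2-SVP in the gas phase. The same pair carries a -10.2 kcal/mol reaction energy in electronic energy between the separate, relaxed molecules of the two sides at B3LYP-D3(BJ)/def2-TZVP//B3LYP-D3(BJ)/def2-SVP in the gas phase. The different functional brings a -5.0 kcal/mol reaction energy in electronic energy between the separate, relaxed molecules of the two sides at M06-2X/def2-TZVP//B3LYP-D3(BJ)/def2-SVP in the gas phase. The third functional brings a -2.7 kcal/mol reaction energy in electronic energy between the separate, relaxed molecules of the two sides at PBE0-D3(BJ)/def2-SVP//B3LYP-D3(BJ)/def2-SVP in the gas phase. The row closes with a -3.8 kcal/mol reaction energy in electronic energy between the separate, relaxed molecules of the two sides at PBE0-D3(BJ)/def2-TZVP//B3LYP-D3(BJ)/def2-SVP in the gas phase.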